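`C=C/[CH:5]=[N+:2](/C)[O-:7].FC[C:1]#[CH:9]>>C=C[C@H:5]1[N:2](C)[O:7][C:1](CF)=[CH:9]1`

`CC/[CH:5]=[N+:2](/C)[O-:7].FC[C:1]#[CH:9]>>CC[C@@H:5]1[N:2](C)[O:7][C:1](CF)=[CH:9]1`

Taken from left to right as drawn, the one reaction is a 1,3-dipolar cycloaddition of a nitrone to an alkyne and so is the other.

The one change between the two structures is the group on C5: the vinyl member has a vinyl group there, the ethyl member an ethyl group. On the left-hand side of each reaction stand two separate molecules. One is the nitrone, in which C5 carries that group and one hydrogen and is double-bonded to N2; N2 holds a positive formal charge, a methyl group and O7, which holds a negative formal charge. The other is the alkyne, with a terminal hydrogen on C9 and a fluoromethyl group on C1. On the right-hand side stands one molecule, a neutral ring of five atoms, running C5, N2, O7, C1, C9 and back to C5. In both members the right-hand side has two bonds that the left-hand side lacks: the new bond C5-C9 and the new bond O7-C1. C5-N2 drops to a single bond. C9-C1, a triple bond on the left, is a double bond on the right. The varied group stands directly on C5 on both sides: on the left on the carbon of the carbon-nitrogen double bond, on the right on the ring carbon that joins N2 and C9.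

Reaction energies are ranked with their signs, the more negative being the lower, and not ranked at 1.0 kcal/mol or less apart; right-hand side less left-hand side, taken between the separate, relaxed molecules of the two sides: that is either member's reaction energy; the four reaction energies are computed at B3LYP-D3(BJ)/def2-SVP for the gas phase; the same structures, optimised at B3LYP-D3(BJ)/def2-SVP, are used for both kinds of energy, and the harmonic frequencies come from that level; the conditions behind a free energy are an ideal gas at 1 atm for each molecule, and 298.15 K; where two molecules become one, the free motion of two is traded for vibration in one, and the entropy so lost puts the reaction energy in free energy above the electronic one.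

In electronic energy the vinyl member shows a reaction energy of -44.9 kcal/mol, the ethyl member one of -51.5 kcal/mol; the two differ by 6.6 kcal/mol, with the ethyl member the lower.

For the reaction energy in free energy the calculation returns -28.6 kcal/mol for the vinyl member and -34.9 kcal/mol for the ethyl member; the two differ by 6.3 kcal/mol, with the ethyl member the lower.

Subtracting the vinyl member's reaction energy from the ethyl member's gives the energy of a formal exchange: the ethyl member's reaction forwards, the vinyl member's backwards.

As the kind of energy changes, the vinyl member's reaction energy shifts by +16.3 kcal/mol, the ethyl member's by +16.6 kcal/mol; the difference between the two changes by 0.3 kcal/mol, from -6.6 kcal/mol to -6.3 kcal/mol.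

For this class the count runs over 299 pairs, which draw on 305 reactions: one reaction energy shifts by 16.8 kcal/mol and a pair's difference by 0.5 kcal/mol (median sizes); in eight pairs out of ten the difference changes by 1.1 kcal/mol at most; a lower member is named in electronic energy in 191 pairs; in free energy that member stays lower in 175, gives way in none, and the call is too close in 16; that count includes this pair.

Looking ahead to the next pair of this class, carry the difference in electronic energy over unchanged; eight times out of ten the difference in free energy lies within 1.1 kcal/mol of that; in 175 of the 191 ranked pairs the lower member stays the same; single reaction energies are shifted at least twice as much, 16.8 kcal/mol against 0.5 kcal/mol in the median; the counts compare one setting with the other and give no verdict on the harmonic treatment.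

In this pair the difference changes by 0.3 kcal/mol, within the rule's 1.1 kcal/mol; in electronic energy as in free energy, the lower reaction energy belongs to the ethyl member.

How often such an estimate holds was counted on some computed cases of the class; for further cases it may hold less often.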